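`C[Si](C)(C)Cc1ccc(-[c:4]2[n:1][s:9][c:8](=O)[o:5]2)o1`

Two bonds have to break, C4-O5 and S9-C8, and the reaction as drawn is `C[Si](C)(C)Cc1ccc(-[c:4]2[n:1][s:9][c:8](=O)[o:5]2)o1>>C[Si](C)(C)Cc1ccc([C:4]#[N+:1][S-:9])o1.O=[C:8]=[O:5]`.

The step drawn here, read from left to right, is a loss of carbon dioxide from a 1,3,4-oxathiazol-2-one to a nitrile sulfide.

Left side first: one molecule, built around a five-membered ring that runs C4, N1, S9, C8, O5 and back to C4. C8 sits between S9 and O5 and carries an exocyclic oxygen as a carbonyl group. C4, the other ring carbon, is bonded to N1 and O5, and its substituent is a furan ring, attached through a furan carbon next to the furan oxygen. The carbon on the other side of that furan oxygen bears a methylene group, and this methylene is bonded to the silicon of a trimethylsilyl group.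

The two breaking bonds lie on either side of C8-O5 in the ring, which cuts the ring into a piece with C4, N1 and S9 and a piece with C8 and O5. The right side therefore has two separate molecules. In the first, the nitrile sulfide, the loss of C4-O5 leaves C4 with two neighbours, N1 and the furan carbon, and C4-N1 is drawn as a triple bond. The loss of S9-C8 leaves S9 as a terminal atom bonded to N1 alone. The drawing puts a formal plus charge on N1 and a formal minus charge on S9. The second molecule is carbon dioxide: C8-O5 rises to a double bond, and C8 keeps its carbonyl oxygen. Every bonded pair of atoms on the right is already bonded on the left, and the new features are the multiple bonds.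

Electronic energies in the gas phase are used throughout; one set of geometries, optimised at B3LYP-D3(BJ)/def2-SVP, serves both levels; by reaction energy is meant the difference between the separate, relaxed molecules of the two sides. The reaction energy of this step is 13.6 kcal/mol at B3LYP-D3(BJ)/def2-SVP, 10.9 kcal/mol at B3LYP-D3(BJ)/def2-TZVP, a shift of -2.7 kcal/mol. Among the 261 steps counted for this class, the shift has its median at -2.9 kcal/mol; -3.2 kcal/mol to -2.2 kcal/mol holds eight of ten; among those counted, this step lies inside that span. On a further step of the class, take 2.9 kcal/mol off its reaction energy at B3LYP-D3(BJ)/def2-SVP to estimate the one at B3LYP-D3(BJ)/def2-TZVP, allowing 0.7 kcal/mol (how far that span reaches from its median); it is the shift's spread that the margin measures: how near either level comes to the true value is another matter. For this step the rule yields 13.6 kcal/mol less 2.9 kcal/mol, that is 10.7 kcal/mol, where B3LYP-D3(BJ)/def2-TZVP gives 10.9 kcal/mol, a gap of 0.2 kcal/mol, inside the margin. With the geometries unchanged, a better level, ωB97M-V/def2-TZVP, gives this step a reaction energy of +21.7 kcal/mol.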